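I start with the bonds to be made in `CC/[CH:9]=[N+:6](/C)[CH2-:3].C1COC([C:2]#[CH:1])O1>>CC[C@@H:9]1[N:6](C)[CH2:3][C:2](C2OCCO2)=[CH:1]1`: C9-C1 and C3-C2. Those are the two new bonds. Nothing breaks outright. C9-N6 drops to a single bond. C1-C2 is a triple bond on the left and a double bond on the right. Now the atoms. C9 and C3 are the two ends of the chain through N6. C1 and C2 are the two carbons of the alkyne. C9 carries the ethyl group. N6 carries the methyl group and the formal positive charge. C3 is a methylene end with the formal negative charge. C2 carries the five-membered ring with two oxygens, and C1 carries a hydrogen. The product ring has five members: C9, N6, C3, C2 and C1.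

As drawn, from left to right, this step is a 1,3-dipolar cycloaddition of an azomethine ylide to an alkyne.

At the saddle point the reacting atoms form a ring of five atoms. The saddle point and the minima on both sides were optimised at B3LYP-D3(BJ)/def2-SVP. Every other level is a single point on those geometries. I have three questions. How high is the barrier? How large is the reaction energy? How far does each number differ from level to level?

I fix the convention before any energy: the setting, unless another is named: electronic energy, B3LYP-D3(BJ)/def2-SVP, the gas phase, with a barrier measured from the complex of the two partners.

I begin with the level of the geometries. The calculation gives a barrier that comes to 2.1 kcal/mol above the complex of the two partners, in electronic energy at B3LYP-D3(BJ)/def2-SVP in the gas phase. For the path as a whole I note a reaction energy of -81.7 kcal/mol between the minima at the two ends of the path, in electronic energy at B3LYP-D3(BJ)/def2-SVP in the gas phase.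

Next is M06-2X/6-311+G(d,p). Here I read a barrier that comes to 2.8 kcal/mol above the complex of the two partners, in electronic energy at M06-2X/6-311+G(d,p)//B3LYP-D3(BJ)/def2-SVP in the gas phase. The step as a whole carries a reaction energy of -80.8 kcal/mol between the minima at the two ends of the path, in electronic energy at M06-2X/6-311+G(d,p)//B3LYP-D3(BJ)/def2-SVP in the gas phase. How far is that barrier from my starting value? Set against B3LYP-D3(BJ)/def2-SVP, M06-2X/6-311+G(d,p)//B3LYP-D3(BJ)/def2-SVP moves the barrier, counted from the complex of the two partners, by 0.7 kcal/mol: the two values count as about the same; both barriers are in electronic energy in the gas phase.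

Another basis set comes now, in M06-2X/def2-TZVP. I write down a barrier that comes to 3.4 kcal/mol above the complex of the two partners, in electronic energy at M06-2X/def2-TZVP//B3LYP-D3(BJ)/def2-SVP in the gas phase. Beside it goes a reaction energy of -79.6 kcal/mol between the minima at the two ends of the path, in electronic energy at M06-2X/def2-TZVP//B3LYP-D3(BJ)/def2-SVP in the gas phase. I ask the same question of this barrier. Set against B3LYP-D3(BJ)/def2-SVP, M06-2X/def2-TZVP//B3LYP-D3(BJ)/def2-SVP raises the barrier, counted from the complex of the two partners, by 1.3 kcal/mol; both barriers are in electronic energy in the gas phase.

One more functional remains. The calculation now has a barrier that comes to 1.4 kcal/mol above the complex of the two partners, in electronic energy at PBE0-D3(BJ)/def2-TZVP//B3LYP-D3(BJ)/def2-SVP in the gas phase. I pair it with a reaction energy of -86.9 kcal/mol between the minima at the two ends of the path, in electronic energy at PBE0-D3(BJ)/def2-TZVP//B3LYP-D3(BJ)/def2-SVP in the gas phase. One shift remains to be read. Set against B3LYP-D3(BJ)/def2-SVP, PBE0-D3(BJ)/def2-TZVP//B3LYP-D3(BJ)/def2-SVP moves the barrier, counted from the complex of the two partners, by 0.7 kcal/mol: the two values count as about the same; both barriers are in electronic energy in the gas phase.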